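On seeing `Oc1cc2c(cc1)c(c(c(o2)C[OH:8])-c1ccc(OC)cc1)=O.c1[n+:6](ccc(N(C)C)c1)[C:4](C)=O.C(=O)([O-:7])C>>C[C:4]([O:8]Cc1c(-c2ccc(cc2)OC)c(=O)c2ccc(cc2o1)O)=O.CC([OH:7])=O.CN(C)c1cc[n:6]cc1`, the forecaster pictured O8 attacking C4 as acetate took H8 and the neutral pyridine left. The change drawn is an acyl transfer from an acyl pyridinium ion to an alcohol, with a carboxylate taking the proton. The forecaster saw the drawings, the changing bonds, the method and what was asked, and no number.

What would such a step cost? In the gas phase the forecaster expected a tightly bound ion pair, with acetate held close to the cation. It reasoned that the alcohol would be polarised in that pair and that O8 would reach C4 with partly alkoxide character. The forecaster reasoned that the dimethylamino group would stabilise the cation and make it a less reactive acyl donor, and that the neutral pyridine would also be a reasonable leaving group. It judged that the chromone would slightly acidify the hydroxyl group and weaken its nucleophilicity, and that these effects should largely cancel. It reasoned that the main cost would be bending the planar acyl group toward a tetrahedral shape and losing some attraction within the ion pair. It argued that charge neutralisation should offset this cost. It guessed a figure for the barrier on that balance.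

And what should the saddle point look like? The forecaster reasoned that the strong basicity of acetate in the gas phase should place H8 near the centre between O8 and O7, or somewhat closer to acetate. It guessed a length for O8-H8 on that picture. The forecaster expected a tetrahedral-like arrangement at C4, and it expected C4-N6 to be clearly stretched but not broken.

The height of the barrier has to be known next. Behind both energies and geometries stands a neural network potential named OrbMol v2. The potential was built to copy ωB97M-V/def2-TZVPD. A small network taught on like steps at the potential's target DFT level corrected the electronic energies. Energies are gas-phase electronic energy, counted from the path's first minimum; in that minimum the molecules lie together as one complex. How high is it, then? The computation shows a barrier that comes to 15.1 kcal/mol. The blind guess of 11.0 kcal/mol for the barrier lies 4.1 kcal/mol under the calculated value. What does the whole step come to in energy? Here the computation finds an energy of reaction of -7.7 kcal/mol between the two end minima, where the products stay together as one complex. A single arrangement and conformer of the partners was followed, and a lower one is not ruled out.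

Which bonds have changed at the transition state, and by how much? GFN2-xTB yielded the Wiberg bond orders. O8-C4 forms between the reactants and the products. The product has O8-C4 of length 1.37 Å at the product end, and the saddle point has O8-C4 at 2.20 Å at the saddle point. The same structure carries an O8-C4 bond order of 0.20.

What of the bond to the pyridine nitrogen? C4-N6 breaks between the reactants and the products. The reactant has a C4-N6 distance of 1.46 Å at the path's reactant end, and the saddle point has C4-N6 of length 1.51 Å at the saddle. The forecast of 1.85 Å for C4-N6 is 0.34 Å longer than the calculated value. The optimised saddle point has a C4-N6 bond order of 0.86.

That leaves the proton, and two bonds must be asked about. H8-O7 forms between the reactants and the products. The saddle point shows an H8-O7 distance of 1.07 Å at the saddle point and an H8-O7 bond order of 0.64. The product has H8-O7 of length 0.98 Å at the product end. O8-H8 breaks between the reactants and the products. The saddle point carries an O8-H8 bond order of 0.20. The reactant has an O8-H8 distance of 1.00 Å at the path's reactant end, and the saddle point has O8-H8 at 1.41 Å in the transition state. The forecast of 1.25 Å for O8-H8 is 0.16 Å shorter than the calculated value. The electronic energies contain no zero-point energy, while a hydrogen moves in this step. At the end of this path the pyridine has left the carbon; a shallow tetrahedral adduct on the way is not ruled out at the reference level.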